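`CO[C:6](C)=[C:5]=O.C1COC([CH:7]=[O:3])O1`

How high is the barrier for this ring closure, and how far does that number differ from one level of theory to another?

Let us begin with the bonds. C6-C7 forms and C5-O3 forms, while C6-C5 drops to a single bond and C7-O3 drops to a single bond. In `CO[C:6](C)=[C:5]=O`, C6 carries the methoxy group and the methyl group and is doubly bonded to C5. In `[O:3]=[CH:7]C1OCCO1`, C7 is the aldehyde carbon, doubly bonded to O3, and it bears the ring with two oxygens. C7 is joined to C6 and O3 to C5, so a ring closes in `CO[C@:6]1(C)[C:5](=O)[O:3][C@H:7]1C1OCCO1`, and C5 keeps its other oxygen as a carbonyl group.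

The saddle point and the minima on both sides were optimised at B3LYP-D3(BJ)/def2-SVP, and every other level is a single point on those geometries. Two questions are open. How high is the barrier at the geometry's own level? And what does each other level give? To start, the level is B3LYP-D3(BJ)/def2-SVP in the gas phase and the energies are given in electronic energy, unless something else is named; a barrier is counted from the separated molecules. The calculation finds a barrier in electronic energy above the separated molecules at B3LYP-D3(BJ)/def2-SVP in the gas phase that comes to 8.8 kcal/mol. For the whole step there is a -47.7 kcal/mol reaction energy in electronic energy between the separate, relaxed molecules of the two sides at B3LYP-D3(BJ)/def2-SVP in the gas phase.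

Now we go through the other levels, one name at a time. What does B3LYP/def2-SVP give? On those geometries there is a barrier in electronic energy above the separated molecules at B3LYP/def2-SVP//B3LYP-D3(BJ)/def2-SVP in the gas phase that comes to 15.9 kcal/mol, and for the two sides a -40.9 kcal/mol reaction energy in electronic energy between the separate, relaxed molecules of the two sides at B3LYP/def2-SVP//B3LYP-D3(BJ)/def2-SVP in the gas phase. Set against the geometry's own level, in electronic energy in the gas phase, the change from B3LYP-D3(BJ)/def2-SVP to B3LYP/def2-SVP//B3LYP-D3(BJ)/def2-SVP raises the barrier, counted from the separated molecules, by 7.2 kcal/mol.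

What does PBE0-D3(BJ)/def2-SVP give, with the basis set of the levels so far? Here we meet a barrier in electronic energy above the separated molecules at PBE0-D3(BJ)/def2-SVP//B3LYP-D3(BJ)/def2-SVP in the gas phase that comes to 8.0 kcal/mol, and for the whole step a -55.6 kcal/mol reaction energy in electronic energy between the separate, relaxed molecules of the two sides at PBE0-D3(BJ)/def2-SVP//B3LYP-D3(BJ)/def2-SVP in the gas phase. As for the shift, in electronic energy in the gas phase, the change from B3LYP-D3(BJ)/def2-SVP to PBE0-D3(BJ)/def2-SVP//B3LYP-D3(BJ)/def2-SVP moves the barrier, counted from the separated molecules, by 0.7 kcal/mol, which counts as about the same.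

Three levels remain, and they share a basis set of their own. What does M06-2X/def2-TZVP give? On those geometries we find a barrier in electronic energy above the separated molecules at M06-2X/def2-TZVP//B3LYP-D3(BJ)/def2-SVP in the gas phase that comes to 15.7 kcal/mol, beside a -46.1 kcal/mol reaction energy in electronic energy between the separate, relaxed molecules of the two sides at M06-2X/def2-TZVP//B3LYP-D3(BJ)/def2-SVP in the gas phase. Against our starting level, in electronic energy in the gas phase, the change from B3LYP-D3(BJ)/def2-SVP to M06-2X/def2-TZVP//B3LYP-D3(BJ)/def2-SVP raises the barrier, counted from the separated molecules, by 6.9 kcal/mol.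

What about ωB97X-D/def2-TZVP? Here the step has a barrier in electronic energy above the separated molecules at ωB97X-D/def2-TZVP//B3LYP-D3(BJ)/def2-SVP in the gas phase that comes to 16.7 kcal/mol, and with it a -46.2 kcal/mol reaction energy in electronic energy between the separate, relaxed molecules of the two sides at ωB97X-D/def2-TZVP//B3LYP-D3(BJ)/def2-SVP in the gas phase. For this pair of levels, in electronic energy in the gas phase, the change from B3LYP-D3(BJ)/def2-SVP to ωB97X-D/def2-TZVP//B3LYP-D3(BJ)/def2-SVP raises the barrier, counted from the separated molecules, by 8.0 kcal/mol.

And what about ωB97M-V/def2-TZVP? On the same geometries we now have a barrier in electronic energy above the separated molecules at ωB97M-V/def2-TZVP//B3LYP-D3(BJ)/def2-SVP in the gas phase that comes to 14.2 kcal/mol, and for the two sides a -48.2 kcal/mol reaction energy in electronic energy between the separate, relaxed molecules of the two sides at ωB97M-V/def2-TZVP//B3LYP-D3(BJ)/def2-SVP in the gas phase. The last shift is this one: in electronic energy in the gas phase, the change from B3LYP-D3(BJ)/def2-SVP to ωB97M-V/def2-TZVP//B3LYP-D3(BJ)/def2-SVP raises the barrier, counted from the separated molecules, by 5.5 kcal/mol.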